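In the diene `[CH2:8]=[C:1](C)[C:4](=[CH2:3])F` a methyl group sits on C1 and a fluorine atom on C4, the two inner carbons, while C8 and C3 are methylene ends. In the aldehyde `[O:5]=[CH:6]Cc1cccc(Cl)c1` the carbonyl carbon C6 carries one hydrogen and a methylene group, and that methylene group leads to a benzene ring with a chlorine atom in the meta position. The step as drawn is `C[C:1](=[CH2:8])[C:4](F)=[CH2:3].Clc1cccc(C[CH:6]=[O:5])c1>>C[C:1]1=[C:4](F)[CH2:3][O:5][C@H:6](Cc2cccc(Cl)c2)[CH2:8]1`. As drawn, from left to right, this step is a hetero-Diels-Alder reaction of a diene with a heterodienophile. Two bonds form, C8-C6 and C3-O5, and the product holds a six-membered ring of C1, C4, C3, O5, C6 and C8. C1-C4 rises to a double bond, while C8-C1, C4-C3 and C6-O5 each drop to a single bond.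

The saddle point and the minima on both sides were optimised at B3LYP-D3(BJ)/def2-SVP, and every other level discussed here is a single point on those structures. What is the barrier at the level of the optimisation, and what is the reaction energy? What does each further level give for the same saddle point and the same minima? Energies are given in electronic energy at B3LYP-D3(BJ)/def2-SVP in the gas phase and a barrier is counted from the separated molecules, unless something else is named. For the saddle point, the calculation finds a 19.6 kcal/mol barrier in electronic energy above the separated molecules at B3LYP-D3(BJ)/def2-SVP in the gas phase. The two ends of the path are separated by a reaction energy that comes to -28.4 kcal/mol in electronic energy between the separate, relaxed molecules of the two sides at B3LYP-D3(BJ)/def2-SVP in the gas phase.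

A change of basis set comes next, with B3LYP-D3(BJ)/def2-TZVP. This single point places the saddle point at a 24.2 kcal/mol barrier in electronic energy above the separated molecules at B3LYP-D3(BJ)/def2-TZVP//B3LYP-D3(BJ)/def2-SVP in the gas phase. For the ends of the path it has a reaction energy that comes to -20.7 kcal/mol in electronic energy between the separate, relaxed molecules of the two sides at B3LYP-D3(BJ)/def2-TZVP//B3LYP-D3(BJ)/def2-SVP in the gas phase. Set against the starting level, going from B3LYP-D3(BJ)/def2-SVP to B3LYP-D3(BJ)/def2-TZVP//B3LYP-D3(BJ)/def2-SVP, in electronic energy in the gas phase, raises the barrier, counted from the separated molecules, by 4.6 kcal/mol.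

The remaining B3LYP entry is B3LYP/6-31G(d). Its single point on the saddle point yields a 27.8 kcal/mol barrier in electronic energy above the separated molecules at B3LYP/6-31G(d)//B3LYP-D3(BJ)/def2-SVP in the gas phase. The same level assigns the step a reaction energy that comes to -21.2 kcal/mol in electronic energy between the separate, relaxed molecules of the two sides at B3LYP/6-31G(d)//B3LYP-D3(BJ)/def2-SVP in the gas phase. In this case, going from B3LYP-D3(BJ)/def2-SVP to B3LYP/6-31G(d)//B3LYP-D3(BJ)/def2-SVP, in electronic energy in the gas phase, raises the barrier, counted from the separated molecules, by 8.2 kcal/mol.

Two levels built on other functionals remain, and M06-2X/def2-TZVP is taken up now. Here the saddle point stands at a 27.1 kcal/mol barrier in electronic energy above the separated molecules at M06-2X/def2-TZVP//B3LYP-D3(BJ)/def2-SVP in the gas phase. The step as a whole comes with a reaction energy that comes to -27.8 kcal/mol in electronic energy between the separate, relaxed molecules of the two sides at M06-2X/def2-TZVP//B3LYP-D3(BJ)/def2-SVP in the gas phase. For this pair of levels, going from B3LYP-D3(BJ)/def2-SVP to M06-2X/def2-TZVP//B3LYP-D3(BJ)/def2-SVP, in electronic energy in the gas phase, raises the barrier, counted from the separated molecules, by 7.5 kcal/mol.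

The last single point gives the saddle point a 17.6 kcal/mol barrier in electronic energy above the separated molecules at PBE0-D3(BJ)/def2-SVP//B3LYP-D3(BJ)/def2-SVP in the gas phase. For the two ends of the path there is a reaction energy that comes to -37.0 kcal/mol in electronic energy between the separate, relaxed molecules of the two sides at PBE0-D3(BJ)/def2-SVP//B3LYP-D3(BJ)/def2-SVP in the gas phase. Finally, going from B3LYP-D3(BJ)/def2-SVP to PBE0-D3(BJ)/def2-SVP//B3LYP-D3(BJ)/def2-SVP, in electronic energy in the gas phase, lowers the barrier, counted from the separated molecules, by 2.0 kcal/mol.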